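`C[C:3]#[N+:1][CH-:7]/[C:8](C)=[C:2](/c1ncco1)[CH3:9]`

Both reactions run on one chain of six heavy atoms, C3, N1, C7, C8, C2 and C9, drawn here for the oxazol-2-yl member: `C[C:3]#[N+:1][CH-:7]/[C:8](C)=[C:2](/c1ncco1)[CH3:9]>>C/[CH:3]=[N:1]/[CH:7]=[C:8](/C)[C:2](c1ncco1)=[CH2:9]`. In both, H9 sits on C9 at the start and on C3 at the end. H9-C9 breaks and H9-C3 forms in the same step. As drawn, N1-C3 drops from a triple to a double bond and C2-C8 drops to a single bond, while C9-C2 and C8-C7 each rise to a double bond.

What is changed? The group on C2, and nothing else. The oxazol-2-yl ring of the one member gives way to the 1,3-dioxolan-2-yl ring in the other: `C[C:3]#[N+:1][CH-:7]/[C:8](C)=[C:2](\[CH3:9])C1OCCO1`. C2 gains no atom and gives up none. It stands next to C9, the carbon that gives up H9.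

Three questions are open. Does the change at C2 reach the barrier? Does it alter the way H9 moves between C9 and C3? Does it alter where the step ends?

The barrier comes first. The setting, unless another is named: electronic energy, ωB97M-V/def2-TZVP//B3LYP-D3(BJ)/def2-SVP, the gas phase, with a barrier measured from the minimum at the reactant end of the path. In the calculation, from the oxazol-2-yl member to the 1,3-dioxolan-2-yl member the barrier in electronic energy above the minimum at the reactant end of the path at ωB97M-V/def2-TZVP//B3LYP-D3(BJ)/def2-SVP in the gas phase goes up by 1.2 kcal/mol, from 12.2 kcal/mol to 13.4 kcal/mol.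

Now each transition state. Bond orders are Wiberg bond orders in the IAO basis and charges are IAO charges, at B3LYP-D3(BJ)/def2-SVP. The group stands next to C9. The bond to ask about is therefore H9-C9, then its partner H9-C3. Which of the two has come further in the oxazol-2-yl member? At the transition state of the oxazol-2-yl member, H9-C9 and H9-C3 are about equally far along. And in the other member? H9-C9 and H9-C3 are about equally far along at the transition state of the 1,3-dioxolan-2-yl member.

Where on the path do these saddle points stand? The transition state is central in both members. Beyond the two bonds taken singly, the two members are about the same in the mean share of their change in bond order that the two forming and breaking bonds have made, the charge on H9, the charge on C9, the charge on C3 and the synchronicity, all at the transition state.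

Where does the step end? The products are `[CH2:9]=[C:2](/[C:8](C)=[CH:7]\[N:1]=[CH:3]\C)c1ncco1` and `[CH2:9]=[C:2](/[C:8](C)=[CH:7]\[N:1]=[CH:3]\C)C1OCCO1`, each with a methylene end on C2. Between these two ends of the path, the reaction energy in electronic energy between the minima at the two ends of the path at ωB97M-V/def2-TZVP//B3LYP-D3(BJ)/def2-SVP in the gas phase for the oxazol-2-yl member, -24.3 kcal/mol, is higher than that for the 1,3-dioxolan-2-yl member, -25.5 kcal/mol.

A second pair of barriers comes from the method that produced the geometries. The oxazol-2-yl member has a barrier for the oxazol-2-yl member of 9.9 kcal/mol in electronic energy above the minimum at the reactant end of the path at B3LYP-D3(BJ)/def2-SVP in the gas phase. The 1,3-dioxolan-2-yl member has a barrier for the 1,3-dioxolan-2-yl member of 9.9 kcal/mol in electronic energy above the minimum at the reactant end of the path at B3LYP-D3(BJ)/def2-SVP in the gas phase.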